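Which number is the barrier of this step, when one saddle point can be quoted in several ways?

In `COC[C:4]#[N+:5][N-:7]C.c1csc([CH:8]=[O:9])c1>>COC[C:4]1=[N:5][N:7](C)[C@H:8](c2cccs2)[O:9]1`, the bonds C4-O9 and N7-C8 have to be made. As drawn, C4-N5 drops to a double bond and O9-C8 drops to a single bond. The carbonyl oxygen O9 joins C4 and the carbonyl carbon C8 joins the methylated nitrogen N7, so a ring of five atoms closes through C4, N5, N7, C8 and O9. The thiophene ring stays on C8 and the methoxymethyl group stays on C4. As drawn, from left to right, this step is a 1,3-dipolar cycloaddition of a nitrile imine to a carbonyl group.

Three things stay open. How high is the climb in bare electronic energy? How does it move from one kind of energy to the next? From which starting point is it counted?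

Here the level is ωB97M-V/def2-TZVP//B3LYP-D3(BJ)/def2-SVP in the gas phase, energies are told in electronic energy and a barrier is measured from the separated molecules, save where something else is named. The calculation gives a 5.3 kcal/mol barrier above the separated molecules, in electronic energy at ωB97M-V/def2-TZVP//B3LYP-D3(BJ)/def2-SVP in the gas phase. What does the zero-point term do to this figure? The saddle point then stands at a 6.2 kcal/mol barrier above the separated molecules, in electronic energy with zero-point energy at ωB97M-V/def2-TZVP//B3LYP-D3(BJ)/def2-SVP in the gas phase. Enthalpy comes next, with a 5.8 kcal/mol barrier above the separated molecules, in enthalpy at ωB97M-V/def2-TZVP//B3LYP-D3(BJ)/def2-SVP in the gas phase.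

What enters the rate constant of a step is the cost of reaching the saddle point at a given temperature and pressure, with all thermal motion counted in. With every mode treated as harmonic, the step shows a 19.1 kcal/mol barrier above the separated molecules, in free energy (harmonic, 1 atm) at ωB97M-V/def2-TZVP//B3LYP-D3(BJ)/def2-SVP in the gas phase. The treatment of the low modes after Grimme brings a 20.1 kcal/mol barrier above the separated molecules, in free energy (low modes after Grimme, 1 atm) at ωB97M-V/def2-TZVP//B3LYP-D3(BJ)/def2-SVP in the gas phase. A change of standard state leads to a 17.2 kcal/mol barrier above the separated molecules, in free energy (harmonic, 1 M) at ωB97M-V/def2-TZVP//B3LYP-D3(BJ)/def2-SVP in the gas phase. With the low modes after Grimme, the same change leads to an 18.3 kcal/mol barrier above the separated molecules, in free energy (low modes after Grimme, 1 M) at ωB97M-V/def2-TZVP//B3LYP-D3(BJ)/def2-SVP in the gas phase.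

The other starting point is the complex that the two partners form ahead of the saddle point. Counted from there, the step has a 10.6 kcal/mol barrier above the complex of the two partners, in electronic energy at ωB97M-V/def2-TZVP//B3LYP-D3(BJ)/def2-SVP in the gas phase. The same count with the low modes after Grimme comes to an 11.9 kcal/mol barrier above the complex of the two partners, in free energy (low modes after Grimme, 1 atm) at ωB97M-V/def2-TZVP//B3LYP-D3(BJ)/def2-SVP in the gas phase. How far apart do the two zeros lie? Counted from the complex of the two partners the barrier in electronic energy at B3LYP-D3(BJ)/def2-SVP in the gas phase is 8.2 kcal/mol higher than counted from the separated molecules. One caution: in a basis of this size each partner borrows the other's basis functions once the two are close, which lowers the complex and the transition state by a few kcal/mol against the separated molecules (basis-set superposition).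

Where does the step lead? The path ends with a reaction energy that comes to -49.2 kcal/mol between the minima at the two ends of the path, in electronic energy at ωB97M-V/def2-TZVP//B3LYP-D3(BJ)/def2-SVP in the gas phase. The step also shows a reaction energy that comes to -39.0 kcal/mol between the minima at the two ends of the path, in electronic energy at B3LYP-D3(BJ)/def2-SVP in the gas phase.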